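Start with the drawing and take it from left to right: `O=[N+]([O-])c1ccc([Se@@:1]([CH2:6][CH3:2])=[O:5])cc1>>[CH2:2]=[CH2:6].O=[N+]([O-])c1ccc([Se:1][OH:5])cc1`. What sits on the reacting atoms? Se1 carries three groups: the oxygen O5, drawn with a double bond; the carbon C6 of an ethyl group; and a benzene ring with a nitro group para to the selenium. Next to Se1, C6 bears two hydrogens and is joined to C2, the methyl end of the ethyl group. C2 bears three hydrogens, and you will see that one of them moves; call it H2. The step drawn here, read from left to right, is a selenoxide syn elimination.

Now, what does that ask of these atoms? On the left you have a single molecule, `[CH3:2][CH2:6][Se@@:1](=[O:5])c1ccc([N+](=O)[O-])cc1`, with a stereocentre drawn at selenium. Begin with the named hydrogen. The H2-C2 bond breaks and the H2-O5 bond forms. Which bond ties the ethyl group to selenium? That is C6-Se1, and it breaks in the same step. What happens between the two carbons? The C2-C6 bond rises to a double bond, while the Se1-O5 bond drops to a single bond. And the rest of the molecule? The benzene ring and its nitro group are drawn alike on both sides, and the ring stays on Se1.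

What is new on the right, then? You get two molecules: `[CH2:2]=[CH2:6]`, which is ethene, and `O=[N+]([O-])c1ccc([Se:1][OH:5])cc1`, in which Se1 bears the ring and O5, and O5 bears the former H2.

Barriers from the reactant at its lowest located minimum, in electronic energy, in the gas phase, on geometries optimised at B3LYP-D3(BJ)/def2-SVP. From B3LYP-D3(BJ)/def2-SVP to ωB97M-V/def2-TZVP this step's barrier goes from 18.3 kcal/mol to 26.1 kcal/mol: by +7.8 kcal/mol. In its class, 62 steps computed alike, the same change comes to +7.7 kcal/mol in the median and to between +6.2 kcal/mol and +9.2 kcal/mol in eight of ten: this step lies inside that span. The barrier at B3LYP-D3(BJ)/def2-SVP with the class's median added came within 1.5 kcal/mol of the barrier at ωB97M-V/def2-TZVP in eight of ten or more of these steps: allow for as much on a next step of the class. For this step the sum is 26.0 kcal/mol and the barrier at ωB97M-V/def2-TZVP 26.1 kcal/mol: 0.1 kcal/mol apart, within the allowance; with nothing added the two barriers lie 7.8 kcal/mol apart; this step is itself among the 62 steps counted.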